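A methylimidazole on a ring carbon and an acylated ring nitrogen flank the moving part of this compound: `c12cc(S(=O)(CC[C:1](=[O:8])[N:9]3[CH2:6][CH2:4][CH:3]([n:7]4c(ncc4)C)[CH2:5][CH2:2]3)=O)ccc1cc(Cl)cc2`. The part that moves is the ring C4-C6-N9-C2-C5-C3, and the rest of the molecule rides on it. What happens here is a piperidine ring leaving its chair. The imidazole hangs from C3 through N7, and its methyl group sits on the carbon beside N7. C3 carries the ring's only carbon substituent, while C4, C6, C2 and C5 are plain methylene groups. N9 faces C3 across the ring, with C4 and C6 along one side and C5 and C2 along the other. N9 also carries the amide carbon C1, with its oxygen O8, and from C1 a chain runs through a sulfonyl group to a chlorinated naphthalene. A neural network potential named OrbMol v2 gave energies and geometries. The drawing leaves several things open, and these are the ones I wanted settled. Which way does the imidazole point on C3 at the start, and does that tell us which chair is the better one? What shape does the ring reach when it folds? How deep does the pucker go along the way? Does N9 turn pyramidal at the top of the climb, and does the amide twist about N9-C1 as the ring folds? And what does the whole motion cost? Take the shapes first. N7 on C3 is axial in the starting chair. A chair with an axial group need not be the lower of the ring's two chairs. The ring begins as a chair and finishes as a boat-like form. The ring's puckering amplitude moves from 0.54 Å through 0.57 Å at the transition state to 0.73 Å. The potential imitates ωB97M-V/def2-TZVPD. The total of the bond angles around N9 reads 360° at the saddle, against about 360° in the chair and about 360° in the boat-like form. The departure from flat about N9-C1 measures about 5° at the saddle. Now for the energies. Counting starts at the starting form, with gas-phase electronic energy. The ring passes over a saddle point 6.2 kcal/mol above the start. The path started from a single starting conformer. The step ends 3.7 kcal/mol above its start. That leaves 2.5 kcal/mol for the reverse step. This is the first leg of a ring inversion; the way on to the other chair was not computed.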